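Groups first, in `C[N:9]([CH2:3][CH:6]=[CH2:8])[C:5](C1CCC1)=[CH2:2]>>C/[N:9]=[C:5](/C1CCC1)[CH2:2][CH2:8][CH:6]=[CH2:3]`. N9 is a tertiary amine nitrogen with three things on it: a methyl group, an allyl chain through C3, and the alkene carbon C5. C5 carries a cyclobutyl ring and is double-bonded to C2, a methylene end, so the nitrogen sits directly on an alkene: an enamine. The allyl chain runs from the methylene C3 to C6, which carries one hydrogen, and on to the terminal methylene C8. Walk the connectivity: C2, C5, N9, C3, C6 and C8 make an unbroken chain of six atoms, with a double bond at each end (C2-C5 and C6-C8) and the single bond N9-C3 in the middle.

Now the product side. C2 and C8 are bonded there, so C2-C8 forms. C3 has left the nitrogen, so N9-C3 breaks. N9 keeps only its methyl group and C5, and C5-N9 rises to a double bond: the product is an imine. C2-C5 drops to a single bond. In the old allyl part, C3-C6 rises to a double bond and C6-C8 drops to a single bond, and C3 is now the free methylene end of an alkene. The allyl unit has come off the nitrogen by one end and is attached to carbon by its other end. The six bonds that change are the five of the chain plus C2-C8. The methyl group and the cyclobutyl ring are spectators: none of their bonds changes. At the saddle point the reacting atoms form a ring of six atoms, in a chair shape.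

Energies are electronic, at B3LYP-D3(BJ)/def2-SVP; the barrier is counted from the minimum at the reactant end of the path; each number in a solvent rests on single points at the gas-phase geometries and is set against the gas phase; 0.5 kcal/mol or less counts as about the same. The calculation gives this step a barrier of 34.5 kcal/mol in the gas phase. The conductor-like model raises the barrier by 0.4 kcal/mol in acetonitrile and raises it by 0.3 kcal/mol in toluene: both count as about the same as in the gas phase. C5 keeps its cyclobutyl ring through the step. SMD raises the barrier by 0.5 kcal/mol in acetonitrile and raises it by 0.3 kcal/mol in toluene: both count as about the same as in the gas phase. N9 keeps its methyl group through the step. The conductor-like model and SMD lie within 0.5 kcal/mol of each other in the barrier, for each solvent. Charges are IAO charges. The labelled atoms are, as drawn, the methylene end C2, the alkene carbon C5, the nitrogen N9, the allyl methylene C3, the inner alkene carbon C6 and the terminal methylene C8: C2-C8 forms, N9-C3 breaks, C5-N9 and C3-C6 rise to double bonds, and C2-C5 and C6-C8 drop to single bonds. Signs aside, the labelled atoms bear about as much charge at the transition state as at the reactant end of the path. In every 100 steps computed alike whose labelled atoms bear about as much charge, signs aside, at the transition state, acetonitrile in the conductor-like model lowers the barrier in 51, raises it in 16 and leaves it about the same in 33: this step belongs to the 33 with about the same barrier; in SMD acetonitrile leaves this step's barrier about the same.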